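Start with the atoms that will react, and look at what sits on them. In `O=C1CC[N+:6](=[CH2:3])[N-:7]1`, C3 is a bare methylene end, double-bonded to N6, and N6 carries the positive charge. N6 is bonded to N7, which carries the negative charge and stands next to the ring's carbonyl group. In `C[C:8](CC(F)(F)F)=[O:4]`, the ketone carbon C8 carries a methyl group and a methylene group that leads on to a trifluoromethyl group, and its double bond goes to O4. Now put the two molecules side by side in the step as drawn: `O=C1CC[N+:6](=[CH2:3])[N-:7]1.C[C:8](CC(F)(F)F)=[O:4]>>C[C@:8]1(CC(F)(F)F)[CH2:3][N:6]2CCC(=O)[N:7]2[O:4]1`.

What has to change? Compare the two sides and you can read it off. Two bonds form, C3-C8 and N7-O4. C3-N6 drops to a single bond, and C8-O4 drops to a single bond. N6 and N7 end up shared by two rings, and C8 keeps both of its groups.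

As drawn, from left to right, this step is a 1,3-dipolar cycloaddition of an azomethine imine to a carbonyl group. This way round is one of two ways in which these two partners could add; calculation alone does not settle which way such partners take in an experiment.

The saddle point we are talking about is the exo one. So how high is it? And when somebody tells you "the barrier" of this step, what exactly are you being told? One saddle point can be quoted as several numbers, all of them correct, so you must always ask what stands behind the figure. Let us fix our terms: the level is ωB97M-V/def2-TZVP//B3LYP-D3(BJ)/def2-SVP in the gas phase, the energies are given in electronic energy and a barrier is counted from the separated molecules, unless something else is named. On those terms, the calculation gives a 22.8 kcal/mol barrier in electronic energy above the separated molecules at ωB97M-V/def2-TZVP//B3LYP-D3(BJ)/def2-SVP in the gas phase.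

Now keep the structures and change only the way the energy is evaluated. What do you get?

With the saddle point and the minima on both sides kept as optimised at B3LYP-D3(BJ)/def2-SVP, the barrier in electronic energy above the separated molecules in the gas phase comes to 18.4 kcal/mol at B3LYP-D3(BJ)/def2-SVP, 16.7 kcal/mol at B3LYP-D3(BJ)/6-31G(d), 26.2 kcal/mol at M06-2X/def2-TZVP, 19.0 kcal/mol at ωB97X-D/def2-SVP and 22.8 kcal/mol at ωB97M-V/def2-TZVP.

Next, measure each of these against the level that produced the geometries. Which way does the first one go? Set against B3LYP-D3(BJ)/def2-SVP, B3LYP-D3(BJ)/6-31G(d)//B3LYP-D3(BJ)/def2-SVP lowers the barrier, counted from the separated molecules, by 1.7 kcal/mol; both barriers are in electronic energy in the gas phase. And the second? Set against B3LYP-D3(BJ)/def2-SVP, M06-2X/def2-TZVP//B3LYP-D3(BJ)/def2-SVP raises the barrier, counted from the separated molecules, by 7.8 kcal/mol; both barriers are in electronic energy in the gas phase. What about the third? Set against B3LYP-D3(BJ)/def2-SVP, ωB97X-D/def2-SVP//B3LYP-D3(BJ)/def2-SVP moves the barrier, counted from the separated molecules, by 0.6 kcal/mol: the two values count as about the same; both barriers are in electronic energy in the gas phase.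

That leaves the other end of the path, the bicyclic product `C[C@]1(CC(F)(F)F)CN2CCC(=O)N2O1`. Where does the step lead?

The step has a 17.9 kcal/mol reaction energy in electronic energy between the minima at the two ends of the path at ωB97M-V/def2-TZVP//B3LYP-D3(BJ)/def2-SVP in the gas phase. The path also has a 25.6 kcal/mol reaction energy in electronic energy between the minima at the two ends of the path at B3LYP-D3(BJ)/def2-SVP in the gas phase.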